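Notes to self on the fragmentation of `[H]/N=[CH:4]/[CH2:5][C:7](C)(C)[CH:3]=O`. On seeing the structures, the forecaster thought of a four-centre exchange with no hydrogen on the move. Reading the drawing: C7 is the quaternary carbon, it carries two methyl groups, the formyl carbon C3 and the methylene C5. C5 is joined to the imine carbon C4. In the step C7-C3 breaks, C5-C4 breaks and C3-C4 forms. The products are `[CH2:5]=[C:7](C)C` and `[H]/N=C/C=O`, and in the drawn alkene C7-C5 rises to a double bond. The full labelled reaction, for later reference, is `[H]/N=[CH:4]/[CH2:5][C:7](C)(C)[CH:3]=O>>C[C:7](C)=[CH2:5].[H]/N=[CH:4]/[CH:3]=O`.

The forecaster reasoned that a small cyclic array of this kind should give poor orbital overlap, so the barrier was expected to be high. It thought that the two methyl groups on C7 would steady the developing alkene. It reasoned also that the imine and the carbonyl group could spread out radical character at the two carbons being joined, so the climb was expected to be eased somewhat. On geometry, the forecaster argued that C3 and C4 are not neighbours in the reactant, so both breaking bonds should have to stretch a good way for the two carbons to meet. Of the two, C7-C3 was expected to be the more stretched, since the forecaster pictured the formyl carbon swinging across to C4. For the position on the path, the forecaster judged that the product pair should be reasonably stable and that the saddle point need not be late. It pictured the new bond as partly made and the breaking bonds as roughly midway, and it guessed a central transition state.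

Now the calculation, geometry to begin with. At the saddle point the reacting atoms form a ring of four atoms, and the path runs in one stage. The starting structure has C7-C3 at 1.52 Å at the reactant end of the path, and the optimised saddle point has C7-C3 at 1.74 Å at the transition state. On that bond, the forecast of 2.25 Å for C7-C3 is 0.51 Å longer than the calculated value. The other breaking bond starts as C5-C4 at 1.50 Å at the reactant end of the path and is found as C5-C4 at 2.09 Å at the transition state. The forecast of 2.15 Å for C5-C4 is 0.06 Å longer than the calculated value and counts as a hit. The guess that C7-C3 would be the more stretched of the two does not hold: C5-C4 is stretched further. The bond being made appears as C3-C4 at 1.77 Å, on its way to C3-C4 at 1.50 Å at the product end of the path.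

How far has each bond come? A convention to note: the charges are IAO charges and the bond orders are of Wiberg's kind, in the IAO basis. Bond by bond, C3-C4 stands at 60% of its change in bond order at the transition state, C7-C3 stands at 36% of its change in bond order and C5-C4 stands at 69% of its change in bond order. The alkene bond in the making shows up as C7-C5 with a bond order of 1.17. For the overall measure, on average the three forming and breaking bonds stand at 55% of their change in bond order, and the analysis assigns a synchronicity of 0.83 at the transition state. As to where the saddle point lies: the blind forecast that the transition state would be central holds: the transition state is central.

Energies come at the end of these notes. Convention: the level is B3LYP-D3(BJ)/def2-SVP in the gas phase and the energies are given in electronic energy, unless something else is named; a barrier is counted from the minimum at the reactant end of the path. Across the whole step the computation returns a reaction energy in electronic energy between the minima at the two ends of the path at B3LYP-D3(BJ)/def2-SVP in the gas phase that comes to 19.1 kcal/mol. The climb to the four-atom ring is a barrier in electronic energy above the minimum at the reactant end of the path at B3LYP-D3(BJ)/def2-SVP in the gas phase that comes to 83.0 kcal/mol. Concerning its height, the blind forecast of 50.0 kcal/mol for the barrier in electronic energy above the minimum at the reactant end of the path at B3LYP-D3(BJ)/def2-SVP in the gas phase lies 33.0 kcal/mol under the calculated value.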